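In `FC=[C:1]=[O:5].O=[C:7]=[CH:3]C(F)(F)F>>O=[C:7]1[O:5]/[C:1](=C/F)[C@@H:3]1C(F)(F)F`, C3-C1 and C7-O5 have to be made, and the double bonds C3-C7 and C1-O5 each have to give up their second bond. The step drawn here, read from left to right, is a [2+2] cycloaddition of two ketenes to a 4-alkylidene beta-lactone (the diketene type).

What are the two molecules? Each is a ketene, a chain of oxygen, carbon and carbon joined by two cumulated double bonds. In `[O:5]=[C:1]=CF`, fluoroketene, the inner carbon C1 is double-bonded to O5 on one side and to a carbon bearing one fluorine and one hydrogen on the other. In `O=[C:7]=[CH:3]C(F)(F)F`, trifluoromethylketene, the inner carbon C7 is double-bonded to its oxygen and to C3, and C3 bears one hydrogen and the trifluoromethyl group.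

Which atoms of each ketene take part? The fluoroketene reacts through both atoms of its carbon-oxygen double bond, C1 and O5. The trifluoromethylketene reacts through both atoms of its carbon-carbon double bond, C7 and C3. The remaining double bonds, from C1 to the fluorinated carbon and from C7 to its oxygen, are drawn on both sides of the arrow.

How do the bonds change? C3-C1 forms, from the outer carbon of the trifluoromethylketene to the inner carbon of the fluoroketene. C7-O5 forms, from the inner carbon of the trifluoromethylketene to the oxygen of the fluoroketene. C3-C7 drops to a single bond. C1-O5 drops to a single bond.

What is new in the product `O=[C:7]1[O:5]/[C:1](=C/F)[C@@H:3]1C(F)(F)F`? A four-membered ring of C7, O5, C1 and C3 has closed. C7 is now a carbonyl carbon bonded to the ring oxygen O5, C1 bears the exocyclic double bond to the fluorinated carbon, and C3 is a stereocentre bearing its hydrogen and the trifluoromethyl group.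

Both barriers are electronic energies in the gas phase, counted from the separated molecules, on geometries from B3LYP-D3(BJ)/def2-SVP. 20.0 kcal/mol at B3LYP/def2-SVP, 15.1 kcal/mol at B3LYP-D3(BJ)/def2-SVP: this step's barrier moves by -4.9 kcal/mol between the two. The class's own record, 266 steps computed alike: a median move of -6.1 kcal/mol, eight of ten from -7.6 kcal/mol to -4.8 kcal/mol: this step lies inside that span. The barrier at B3LYP/def2-SVP with the class's median added came within 1.5 kcal/mol of the barrier at B3LYP-D3(BJ)/def2-SVP in eight of ten or more of these steps: allow for as much on a next step of the class. On this step itself 20.0 kcal/mol with the median added gives 13.9 kcal/mol, 1.2 kcal/mol from the 15.1 kcal/mol at B3LYP-D3(BJ)/def2-SVP: within that allowance.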